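`CC[C:5](=[CH2:2])[CH2:9][O:3][S@@:6](C)=O`

C2-S6 has to form and C9-O3 has to break in `CC[C:5](=[CH2:2])[CH2:9][O:3][S@@:6](C)=O>>CC[C:5]([CH2:2][S@:6](C)(=O)=[O:3])=[CH2:9]`. As drawn, from left to right, this step is a [2,3] rearrangement of an allyl sulfinate to an allyl sulfone.

Reading the drawing like any other substrate: C2 is the bare methylene end of the carbon-carbon double bond, C5 carries the ethyl group, and C9 is the methylene that holds O3. S6 carries the methyl group and a second oxygen, and it stays bound to O3 on both sides of the arrow. The drawn structures ask for further changes. C2-C5 drops to a single bond, C5-C9 rises to a double bond, and O3-S6 rises to a double bond. C2 and C9 swap roles: in the product C9 is the methylene end of the double bond and C2 holds the sulfur.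

That leaves a few things to settle. Does the carbon-oxygen bond go while the carbon-sulfur bond is still unmade, or do the two move in one go? How far has each come at the top of the climb? Where does the charge go between O3 and S6? And what does the whole thing cost?

At the transition state the reacting atoms form a ring of five atoms: C2, C5, C9, O3 and S6. The optimised structure has lengths of 2.54 Å for C2-S6 and 2.10 Å for C9-O3 at the transition state. For comparison, the calculation has C9-O3 measuring 1.44 Å at the reactant end of the path and C2-S6 measuring 1.83 Å at the product end of the path.

Charges are IAO charges and bond orders are Wiberg bond orders in the IAO basis, at B3LYP-D3(BJ)/def2-SVP. The saddle point shows a C2-S6 bond order of 0.22 at the transition state and a C9-O3 bond order of 0.34. C2-S6 has covered 29% of the way to its product bond order, and C9-O3 has covered 64% of the way to its product bond order. As for the sequence, along the path C9-O3 changes before C2-S6, and along the path the bonds change in one stage. The step has a synchronicity of 0.63 at the transition state, and the saddle point is central.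

Now the charge. The oxygen shows a charge of -0.58 e on O3 at the reactant end of the path and a charge of -0.76 e on O3 at the transition state. The sulfur shows a charge of 1.24 e on S6 at the reactant end of the path and a charge of 1.44 e on S6 at the transition state.

Then the cost. Unless something else is named, an energy here is a free energy (harmonic, 1 M) at ωB97M-V/def2-TZVP on geometries from B3LYP-D3(BJ)/def2-SVP in the gas phase and a barrier is counted from the minimum at the reactant end of the path. How high is the climb? The calculation gives a barrier of 36.5 kcal/mol at ωB97M-V/def2-TZVP//B3LYP-D3(BJ)/def2-SVP in the gas phase, in free energy (harmonic, 1 M), above the minimum at the reactant end of the path. And where does the step end? It closes with a -9.5 kcal/mol reaction energy at ωB97M-V/def2-TZVP//B3LYP-D3(BJ)/def2-SVP in the gas phase, in free energy (harmonic, 1 M), between the minima at the two ends of the path.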